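What the forecaster had: the structures, the bonds that change, the level, the medium and what was asked. What it lacked: every number of the calculation. I want to keep that split in mind while reading this one.

The step as drawn: `[CH2:6]=[O+:3][O-:2].COC(=O)O[CH:8]=[CH2:4]>>COC(=O)O[C@@H:8]1[CH2:6][O:3][O:2][CH2:4]1`.

As drawn, from left to right, this step is a 1,3-dipolar cycloaddition of a carbonyl oxide to an alkene.

Also for the record, partner A is `[CH2:6]=[O+:3][O-:2]`, which bears O2, O3 and C6, and partner B is `[CH2:4]=[CH:8]OC(=O)OC`, which bears C4 and C8.

Reading the drawing first. In partner A, C6 is a methylene end joined to O3 by a double bond, O3 carries the formal plus charge, and O2 at the far end carries the formal minus charge. In partner B, C8 and C4 are the two alkene carbons. C8 bears the methoxycarbonyloxy group through an oxygen, and C4 is a bare methylene end. Two bonds form: C6-C8 and O2-C4. C6-O3 drops to a single bond, and C8-C4 drops to a single bond. The product as drawn holds a five-membered ring with two neighbouring oxygens in it, and the methoxycarbonyloxy group stays on the ring as a substituent.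

Now the forecast, from the structures alone. The forecaster judged the step strongly exothermic. It followed that the transition state would be early and would resemble the reactants more than the ring. For the height, the forecaster pictured the carbonyl oxide as a very reactive dipole with a small gap between its frontier orbitals, and it expected low barriers for additions to simple alkenes. The forecaster reasoned that the oxygen on C8 would make the alkene somewhat electron rich, but it thought the ester part of that group would pull back much of the donation. The forecaster judged the polarity match less than ideal, since the oxygen end of the dipole would attack the more nucleophilic end of the alkene. The barrier should therefore sit somewhat above that of the unsubstituted case, and it should stay low while lying above the separated molecules. For the geometry, the forecaster reasoned that the more substituted end C8 would hold its new bond at the longer distance. The forecaster expected O2-C4, with its unsubstituted end C4, to be clearly the shorter of the two.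

Now the calculation, starting with the geometry. The exo transition state has a single imaginary frequency of 263i cm-1. The optimised structure has C6-C8 at 2.38 Å at the transition state.

The forecast of 2.35 Å for C6-C8 came out 0.03 Å too short, which counts as a hit.

The second new bond comes in with O2-C4 at 2.31 Å.

The forecast of 2.15 Å for O2-C4 came out 0.16 Å too short.

For scale, the closed ring then carries C6-C8 at 1.54 Å at the product end of the path and O2-C4 at 1.42 Å.

On to the energies. Energies are given in electronic energy at ωB97M-V/def2-TZVP//B3LYP-D3(BJ)/def2-SVP in the gas phase, unless something else is named, and a barrier is counted from the separated molecules. The overall step comes with a -70.8 kcal/mol reaction energy in electronic energy between the separate, relaxed molecules of the two sides at ωB97M-V/def2-TZVP//B3LYP-D3(BJ)/def2-SVP in the gas phase. Reshaping the partners has its price: the electronic distortion energy of partner A at B3LYP-D3(BJ)/def2-SVP in the gas phase, 4.1 kcal/mol, is larger than that of partner B, 2.9 kcal/mol. Against that stands an electronic interaction energy of -12.4 kcal/mol between the two distorted partners at the transition state at B3LYP-D3(BJ)/def2-SVP in the gas phase. For the climb itself the calculation has a barrier in electronic energy above the complex of the two partners at ωB97M-V/def2-TZVP//B3LYP-D3(BJ)/def2-SVP in the gas phase that comes to 3.8 kcal/mol. The other count gives a barrier in electronic energy above the separated molecules at ωB97M-V/def2-TZVP//B3LYP-D3(BJ)/def2-SVP in the gas phase that comes to -1.9 kcal/mol.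

The blind forecast of 6.5 kcal/mol for the barrier in electronic energy above the separated molecules at ωB97M-V/def2-TZVP//B3LYP-D3(BJ)/def2-SVP in the gas phase came out 8.4 kcal/mol too high.

Counted from the separated molecules this barrier is negative: the two first bind to a complex 5.7 kcal/mol below them, and the saddle point still lies below where they started.

Back to the saddle point for the bonds themselves. By bond order is meant the Wiberg bond order in the IAO basis, by charge the IAO charge, at B3LYP-D3(BJ)/def2-SVP. How far have the bonds come there? The new bonds show C6-C8 with a bond order of 0.24 at the transition state and O2-C4 with a bond order of 0.23. Inside the partners there is C6-O3 with a bond order of 1.41 and C8-C4 with a bond order of 1.66. In terms of progress, C6-C8 stands at 21% of its change in bond order, and O2-C4 stands at 20% of its change in bond order. C6-C8 and O2-C4 are about equally far along at the transition state, with a synchronicity of 0.98 at the transition state. The two forming bonds have made 21% of their change in bond order on average at the transition state.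

The blind forecast that the transition state would be early holds: this is an early transition state.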